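Both reactions share one working end: a three-carbon chain with chlorine on its middle carbon, held through oxygen on a sulfur atom that also carries a second oxygen. Drawn with labels, the isobutyl case is `CC(C)C[S@@:4](=O)[O:5][CH2:3][C:6](Cl)=[CH2:1]>>CC(C)C[S:4](=O)([CH2:1][C:6](Cl)=[CH2:3])=[O:5]` and the propyl case is `CCC[S@@:4](=O)[O:5][CH2:3][C:6](Cl)=[CH2:1]>>CCC[S:4](=O)([CH2:1][C:6](Cl)=[CH2:3])=[O:5]`. On the way over, C1-S4 forms at the terminal alkene carbon and C3-O5 breaks, and the chain ends up on sulfur by its other end. C6-C3 rises to a double bond, C1-C6 drops to a single bond and O5-S4 rises to a double bond, giving a sulfur with two oxygens. At the transition state, C1, C6, C3, O5 and S4 make up a ring of five atoms.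

Only one thing is swapped: the alkyl group on S4, isobutyl in one reaction and propyl in the other. That group sits directly on an atom that gains a bond. What does the swap do to the barrier? How far along are the forming and breaking bonds at each transition state? Where does each reaction end up?

Starting with the barrier, what follows is electronic energy at ωB97M-V/def2-TZVP on geometries from B3LYP-D3(BJ)/def2-SVP in the gas phase, with each barrier counted from the reactant at its lowest located minimum, wherever nothing else is named. Going from the isobutyl member to the propyl member lowers the barrier in electronic energy above the reactant at its lowest located minimum at ωB97M-V/def2-TZVP//B3LYP-D3(BJ)/def2-SVP in the gas phase by 1.6 kcal/mol, from 38.1 kcal/mol to 36.5 kcal/mol.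

The bond on the changed atom is the one to look at next: C1-S4. As for how far bonds have come, by bond order is meant the Wiberg bond order in the IAO basis, at B3LYP-D3(BJ)/def2-SVP. The isobutyl member shows lengths of 2.52 Å for C1-S4 and 2.00 Å for C3-O5 at the transition state of the isobutyl member; the propyl member shows lengths of 2.50 Å for C1-S4 and 2.05 Å for C3-O5 at the transition state of the propyl member. How do the two members stand at that bond? The two members are about the same in the C1-S4 distance, the mean share of their change in bond order that the two forming and breaking bonds have made and the synchronicity, all at the transition state.

Now the breaking bond, C3-O5, on the oxygen side. C3-O5 at the transition state of the propyl member, 2.05 Å, is longer than that bond at the transition state of the isobutyl member, 2.00 Å. Which bond has moved on in each member? Taking each member alone, at the transition state of the isobutyl member, C3-O5 is further along than C1-S4, and at the transition state of the propyl member, C1-S4 is less advanced than C3-O5. Along the path, the transition state is central in both members.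

And the end of the step? The reaction energy in electronic energy between the reactant and the product, each at its lowest located minimum at ωB97M-V/def2-TZVP//B3LYP-D3(BJ)/def2-SVP in the gas phase for the propyl member, -12.1 kcal/mol, is lower than that for the isobutyl member, -10.2 kcal/mol.

Back to the barriers, the isobutyl member has a barrier of 37.4 kcal/mol in electronic energy above the reactant at its lowest located minimum at B3LYP-D3(BJ)/def2-SVP in the gas phase for the isobutyl member. The propyl member has a barrier of 36.4 kcal/mol in electronic energy above the reactant at its lowest located minimum at B3LYP-D3(BJ)/def2-SVP in the gas phase for the propyl member.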